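Question: in the reaction `C[C:4](C)=[C:7]=O.C[C:5](C)=[C:6]=O>>C[C:4]1(C)[C:7](=O)[C:5](C)(C)[C:6]1=O`, which bonds between the labelled carbons change, and what barrier does the calculation give for this step?

The bonds that have to be made are C4-C6 and C7-C5, each a new carbon-carbon single bond between the two molecules. The bonds that have to give way are double bonds: C4-C7 drops to a single bond, and C5-C6 drops to a single bond. Two bonds form, and none breaks outright. The step drawn here, read from left to right, is a [2+2] cycloaddition of two ketenes to a cyclobutane-1,3-dione.

The two reactants are the same compound, dimethylketene, and the labels tell the two copies apart. In `C[C:4](C)=[C:7]=O`, C4 carries two methyl groups and a double bond to C7, and C7 carries a double bond to oxygen. In `C[C:5](C)=[C:6]=O`, C5 carries two methyl groups and a double bond to C6, and C6 carries a double bond to oxygen. Each molecule is a chain of two double bonds in a row, running from the carbon with the methyl groups through a second carbon to the oxygen. No hydrogen stands on any of the four reacting atoms. The pairing runs crosswise: the methyl-bearing carbon of each molecule meets the carbonyl carbon of the other, C4 with C6 and C5 with C7. The two carbon-oxygen double bonds stand on both sides of the arrow as drawn.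

The product `C[C:4]1(C)[C:7](=O)[C:5](C)(C)[C:6]1=O` has a new four-membered carbon ring, with C4, C7, C5 and C6 in that order around it. C4 and C5 each now bear two methyl groups and two ring bonds, and C6 and C7 each bear a doubly bonded oxygen and are not bonded to each other.

Both barriers are electronic energies in the gas phase, counted from the separated molecules, on geometries from B3LYP-D3(BJ)/def2-SVP. Between B3LYP-D3(BJ)/def2-SVP and B3LYP-D3(BJ)/def2-TZVP this step's barrier moves by +3.6 kcal/mol: from 14.9 kcal/mol to 18.5 kcal/mol. Its class, 99 steps computed alike, has a median of +3.0 kcal/mol for that change, with eight of ten from +1.7 kcal/mol to +4.0 kcal/mol: this step lies inside that span. The barrier at B3LYP-D3(BJ)/def2-SVP with the class's median added came within 1.3 kcal/mol of the barrier at B3LYP-D3(BJ)/def2-TZVP in eight of ten or more of these steps: allow for as much on a next step of the class. On this step itself 14.9 kcal/mol with the median added gives 17.9 kcal/mol, 0.6 kcal/mol from the 18.5 kcal/mol at B3LYP-D3(BJ)/def2-TZVP: within that allowance; taken as it is, the barrier at B3LYP-D3(BJ)/def2-SVP misses that at B3LYP-D3(BJ)/def2-TZVP by 3.6 kcal/mol; this step is itself among the 99 steps counted.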